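On the left of the board we draw `c1ccc([N+:8](=[CH2:1])[O-:3])cc1`: a phenyl group sits on N8, the middle atom, with the methylene end C1 on one side of it and the oxygen O3 on the other. On the right we draw `O=[N+]([O-])[CH:7]=[CH2:5]`: the nitro group sits on C7, and its neighbour C5 is a bare methylene end. N8 carries the formal positive charge and O3 the formal negative charge.

C1 and O3 are the two ends that must bond to the alkene, and C5 and C7 are the two carbons that can receive them. There is our fork. One pairing closes C1-C5 and O3-C7, as in `c1ccc([N+:8](=[CH2:1])[O-:3])cc1.O=[N+]([O-])[CH:7]=[CH2:5]>>O=[N+]([O-])[C@@H:7]1[O:3][N:8](c2ccccc2)[CH2:1][CH2:5]1`, and gives `O=[N+]([O-])[C@H:7]1[CH2:5][CH2:1][N:8](c2ccccc2)[O:3]1`. The other pairing closes C1-C7 and O3-C5, as in `c1ccc([N+:8](=[CH2:1])[O-:3])cc1.O=[N+]([O-])[CH:7]=[CH2:5]>>O=[N+]([O-])[C@@H:7]1[CH2:1][N:8](c2ccccc2)[O:3][CH2:5]1`, and gives `O=[N+]([O-])[C@H:7]1[CH2:5][O:3][N:8](c2ccccc2)[CH2:1]1`. In both, C1-N8 and C5-C7 each drop to a single bond. Each pairing goes by two names, exo and endo, with nitro as the reference group. That leaves us four names: for the first pairing the exo and the endo substituted carbon at oxygen paths, the endo one with `O=[N+]([O-])[C@@H]1CCN(c2ccccc2)O1` as its product; for the second pairing the exo and the endo substituted carbon at carbon paths, the endo one with `O=[N+]([O-])[C@@H]1CON(c2ccccc2)C1`. These products are the mirror images of those drawn above for the same pairings, but the hand drawn is arbitrary: each path, exo or endo, gives both enantiomers.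

What should the structures tell us before any energy? The forecaster reasoned that the nitro group would leave the alkene strongly electron-poor. It reasoned that electrons would then flow from the dipole into the alkene. The dipole should give them mainly through O3, and the alkene should take them mainly at C5. The forecaster expected that pairing O3 with C5 and C1 with C7 would be the better match. The two substituted carbon at carbon paths should thus lie below the two substituted carbon at oxygen paths. In each pairing an endo nitro group should meet repulsion from the nitrogen and its phenyl group. The forecaster judged that exo would lie below endo in both pairings.

Unless something else is named, an energy here is an electronic energy at ωB97M-V/def2-TZVP on geometries from B3LYP-D3(BJ)/def2-SVP in the gas phase and a barrier is counted from the separated molecules. On the four barriers, the blind forecast that the barriers would rise in the order the exo substituted carbon at carbon path, the endo substituted carbon at carbon path, the exo substituted carbon at oxygen path and the endo substituted carbon at oxygen path holds as far as the calculation tells them apart: in rising order of the barrier in electronic energy above the separated molecules at ωB97M-V/def2-TZVP//B3LYP-D3(BJ)/def2-SVP in the gas phase: the endo substituted carbon at carbon path, 2.7 kcal/mol, and the exo substituted carbon at carbon path, 2.9 kcal/mol, and the exo substituted carbon at oxygen path, 3.3 kcal/mol, about the same; the endo substituted carbon at oxygen path, 4.8 kcal/mol.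

Now we walk each path to its transition state. By bond order is meant the Wiberg bond order in the IAO basis, by charge the IAO charge, at B3LYP-D3(BJ)/def2-SVP. The transition state is early in all four paths.

We take the pairing that closes C1-C5 and O3-C7. C1-C5 has made 41% of its change in bond order at the transition state of the exo substituted carbon at oxygen path, and O3-C7 has made 21% of its change in bond order. At the transition state of the exo substituted carbon at oxygen path, C1-C5 is further along than O3-C7. C1-C5 has made 44% of its change in bond order at the transition state of the endo substituted carbon at oxygen path, and O3-C7 has made 22% of its change in bond order. At the transition state of the endo substituted carbon at oxygen path, C1-C5 is further along than O3-C7.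

Then comes the pairing that closes C1-C7 and O3-C5. C1-C7 has made 30% of its change in bond order at the transition state of the exo substituted carbon at carbon path, and O3-C5 has made 41% of its change in bond order. C1-C7 has made 30% of its change in bond order at the transition state of the endo substituted carbon at carbon path, and O3-C5 has made 40% of its change in bond order.

Next we look at the two alkene carbons at these saddle points. On the board go a charge of -0.28 e on C5 at the transition state of the exo substituted carbon at oxygen path and a charge of -0.07 e on C7. Beside them go a charge of -0.28 e on C5 at the transition state of the endo substituted carbon at oxygen path and a charge of -0.07 e on C7. We add a charge of -0.17 e on C7 at the transition state of the exo substituted carbon at carbon path and a charge of -0.17 e on C5. We close the column with a charge of -0.16 e on C7 at the transition state of the endo substituted carbon at carbon path and a charge of -0.18 e on C5.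

Back to the barriers, pair by pair. The barrier in electronic energy above the separated molecules at ωB97M-V/def2-TZVP//B3LYP-D3(BJ)/def2-SVP in the gas phase of the exo substituted carbon at carbon path and that of the endo substituted carbon at carbon path lie 0.2 kcal/mol apart, which counts as about the same. The endo substituted carbon at carbon path and the exo substituted carbon at carbon path lie too close to name a winner. Across the two pairings, the barrier in electronic energy above the separated molecules at ωB97M-V/def2-TZVP//B3LYP-D3(BJ)/def2-SVP in the gas phase of the endo substituted carbon at carbon path and that of the exo substituted carbon at oxygen path lie 0.6 kcal/mol apart, which counts as about the same. The barrier in electronic energy above the separated molecules at ωB97M-V/def2-TZVP//B3LYP-D3(BJ)/def2-SVP in the gas phase of the endo substituted carbon at oxygen path lies 2.1 kcal/mol above that of the endo substituted carbon at carbon path. The series spans a range of 2.1 kcal/mol between the lowest and the highest value of the barrier in electronic energy above the separated molecules at ωB97M-V/def2-TZVP//B3LYP-D3(BJ)/def2-SVP in the gas phase in the series.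

Now the product side of the board. In rising order of the reaction energy in electronic energy between the separate, relaxed molecules of the two sides at ωB97M-V/def2-TZVP//B3LYP-D3(BJ)/def2-SVP in the gas phase: the endo substituted carbon at oxygen path, -41.9 kcal/mol, and the exo substituted carbon at oxygen path, -41.9 kcal/mol, about the same; the endo substituted carbon at carbon path, -39.4 kcal/mol, and the exo substituted carbon at carbon path, -39.4 kcal/mol, about the same.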